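Groups first, straight off `N#C[C:4]1(C#N)[CH2:5][N:2]1c1ccc(-c2ccc(Cl)cc2)cc1`: C4 carries two cyano groups, C5 is a methylene with two hydrogens and nothing else on it, and N2 carries an aryl group. The whole change as drawn is `N#C[C:4]1(C#N)[CH2:5][N:2]1c1ccc(-c2ccc(Cl)cc2)cc1>>N#C[C-:4](C#N)[N+:2](c1ccc(-c2ccc(Cl)cc2)cc1)=[CH2:5]`. As drawn, from left to right, this step is a ring opening of an aziridine to an azomethine ylide.

The reactant holds one small ring and two benzene rings. The small ring is three-membered, with one nitrogen and two carbons. N2 is bonded to both C4 and C5, and C4 is bonded to C5. C4 is a quaternary carbon: its four bonds go to N2, to C5 and to the two cyano carbons. C5 has its two ring bonds and its two hydrogens. N2 has three single bonds, two in the small ring and one to a phenyl ring, and carries no formal charge. That phenyl ring bears, para to N2, a second phenyl ring, and the second ring has a chlorine para to the link between the two rings. The reactant has no formal charges anywhere.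

Now the changes. C4-C5 breaks, which opens the three-membered ring. N2-C5 rises to a double bond. No atom is gained or lost and no hydrogen moves, so reactant and product are isomers. The cyano groups stay on C4, the aryl group stays on N2, and N2 and C4 stay bonded to each other. New in the product: N2 bears a formal positive charge and a double bond to the methylene carbon C5, and C4 bears a formal negative charge.

On geometries from B3LYP-D3(BJ)/def2-SVP throughout: electronic energies in the gas phase, with barriers from the reactant at its lowest located minimum. 24.3 kcal/mol at B3LYP-D3(BJ)/def2-SVP, 24.9 kcal/mol at B3LYP-D3(BJ)/def2-TZVP: this step's barrier moves by +0.6 kcal/mol between the two. Eight of ten of the 57 steps of its class computed alike show a move between 0.0 kcal/mol and +0.6 kcal/mol, with a median of +0.6 kcal/mol: this step lies at the upper edge of that span. Add the class's median to a barrier at B3LYP-D3(BJ)/def2-SVP: in eight of ten or more of these steps the sum lay within 0.6 kcal/mol of the barrier at B3LYP-D3(BJ)/def2-TZVP; on a next step of the class allow for as much. Tried on this step: 24.9 kcal/mol expected, 24.9 kcal/mol found at B3LYP-D3(BJ)/def2-TZVP: off by 0.0 kcal/mol, inside the allowance. With the geometries unchanged, a better level, ωB97M-V/def2-TZVP, gives this step a barrier of 32.4 kcal/mol.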